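Note to self, one acyl transfer step. Start with the groups, as the step is drawn, `C[C:3](C)=[C:4]([C:1](=O)CN)[NH2:6]>>C[C:3](C)([C:1](=O)CN)[C-:4]=[NH2+:6]`: two methyl groups sit on C3, and C4 carries the amino group through N6 plus the acyl carbon C1. By its class are meant the steps of two public data sets, computed anew, that share its pattern of bonds formed, broken and changed in order between the same elements. The reactant `C[C:3](C)=[C:4]([NH2:6])[C:1](=O)CN` is an open-chain ketone with an alkene next to its carbonyl group, and every atom in it is formally uncharged. C3 and C4 share the alkene double bond, and C3 has its two methyl groups besides C4. N6 is a primary amino nitrogen with two hydrogens. C1 is the ketone carbon: it holds the carbonyl oxygen, and its remaining substituent is a methylene carrying a second primary amino group. That second amino group and the carbonyl oxygen carry no label and stay as drawn on both sides of the arrow. The acyl group changes carbons as drawn, from C4 to C3. C1-C3 forms and C1-C4 breaks. C4-N6 rises to a double bond, and C4-C3 drops to a single bond. The product `C[C:3](C)([C-:4]=[NH2+:6])[C:1](=O)CN` has a new quaternary centre at C3, which now bears the two methyl groups, C1 and C4. C4 bears C3 and N6 and nothing else, and has a formal negative charge; N6 keeps its two hydrogens and has a formal positive charge, and these two charges leave the molecule neutral overall. At the saddle point C1, C3 and C4 form a ring of three atoms, and C4-N6 lies outside it. Electronic energies in the gas phase, barriers from the minimum at the reactant end of the path; both levels on geometries from B3LYP-D3(BJ)/def2-SVP. This step's barrier is 57.8 kcal/mol at M06-2X/def2-TZVP and 57.6 kcal/mol at ωB97M-V/def2-TZVP: it moves by -0.2 kcal/mol. Of its class 116 steps are computed alike: for them that move has a median of -0.3 kcal/mol, and eight of ten lie between -1.1 kcal/mol and +0.6 kcal/mol: this step lies inside that span. The class's median move, -0.3 kcal/mol, is small: what counts on a next step of this class computed alike is the allowance: the barrier at M06-2X/def2-TZVP with the median added came within 0.9 kcal/mol of the barrier at ωB97M-V/def2-TZVP in eight of ten or more of these steps. For this step the sum is 57.5 kcal/mol and the barrier at ωB97M-V/def2-TZVP 57.6 kcal/mol: 0.1 kcal/mol apart, within the allowance; taken as it is, the barrier at M06-2X/def2-TZVP misses that at ωB97M-V/def2-TZVP by 0.2 kcal/mol; this step is itself among the 116 steps counted.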